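How close do the two reacting carbons stand at the saddle point when the tert-butyl radical meets the substrate, and how high is the barrier there?

The step is drawn as `C(=O)(O)[C:8](=[CH2:3])[C@H]1C[C@@H](CCCCCC)OC1=O.C[C:4](C)C>>C1([C@@H]([C:8](C(=O)O)[CH2:3][C:4](C)(C)C)C[C@H](O1)CCCCCC)=O`.

As drawn, the step is an addition of a carbon radical to the methylene end of an alkene that bears a carbonyl group.

Which bonds does the drawing change? C3-C4 is the new bond, joining the methylene carbon of the substrate to the central carbon of the tert-butyl radical. C3-C8 falls to a single bond. No drawn bond breaks.

What sits on the reacting atoms? C3 carries two hydrogens and its bond to C8. C8 carries a carboxylic acid group and a carbon of the ring. The ring in the substrate has five members, one of them an oxygen, and it bears a hexyl chain. C4 carries three methyl groups. In the product the radical centre is C8.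

How close are the two joining carbons at the transition state, and what is the length of the alkene bond there? The optimised structure has a C3-C4 separation of 2.33 Å at the saddle point, beside C3-C8 at 1.35 Å in the transition state.

What do the two sides of the step show for that alkene bond? The computation returns a C3-C8 distance of 1.33 Å at the path's start and C3-C8 measuring 1.49 Å in the path's last minimum. The finished new bond appears with a C3-C4 distance of 1.55 Å at the product end of the path.

Now the energies. Here, energies are gas-phase free energy (1 atm, 298 K, low modes treated after Grimme), counted from the two partners' complex.

Behind both geometries and energies stands a neural network potential named OrbMol v2.

How high is the barrier, then? This step has a 4.1 kcal/mol barrier. The barrier starts from one conformer and arrangement of the partners, and a lower one may exist.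

And where does the step finish? The calculation places it at a reaction energy of -21.7 kcal/mol, from one end of the path to the other. The potential imitates ωB97M-V in def2-TZVPD.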